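All right, let us put the step on the board: `C[C:9](CCC#N)([CH3:2])[N+:5](=[O:7])[O-:6]>>C[C:9](CCC#N)=[CH2:2].[N:5](=[O:7])[OH:6]`. Read the left side. C9 carries four groups: the nitro group through C9-N5, a methyl group, the chain of two methylene units that ends in the cyano group, and C2, a second methyl carbon. C2 holds H2 among its hydrogens. On N5 we find O6 and O7, and as drawn O6 carries the negative charge and N5 the positive one.

Now the right side. The former H2 stands on O6, and nitrous acid has left as a neutral molecule. H2-O6 forms, H2-C2 breaks and C9-N5 breaks. C2-C9 rises to a double bond in the alkene that remains. As drawn, from left to right, this step is a five-centre loss of nitrous acid from a nitroalkane.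

We optimise the saddle point and the minima on both sides at B3LYP-D3(BJ)/def2-SVP; every other level on our list is a single point on those geometries. So what do we ask from here? How high does the saddle point stand above the reactant? What separates the molecules of the two sides in energy? How far do these numbers differ from one level to the next?

Unless something else is named, barriers are counted from the reactant at its lowest located minimum and given in electronic energy, in the gas phase, at B3LYP-D3(BJ)/def2-SVP. We begin where the structures are found, and the calculation gives a barrier of 43.0 kcal/mol in electronic energy above the reactant at its lowest located minimum at B3LYP-D3(BJ)/def2-SVP in the gas phase. Beside it on the board goes a reaction energy of 27.6 kcal/mol in electronic energy between the separate, relaxed molecules of the two sides at B3LYP-D3(BJ)/def2-SVP in the gas phase.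

The first single point keeps the basis set of the optimisation and brings a barrier of 42.4 kcal/mol in electronic energy above the reactant at its lowest located minimum at B3LYP/def2-SVP//B3LYP-D3(BJ)/def2-SVP in the gas phase. Its companion entry is a reaction energy of 22.1 kcal/mol in electronic energy between the separate, relaxed molecules of the two sides at B3LYP/def2-SVP//B3LYP-D3(BJ)/def2-SVP in the gas phase. In electronic energy in the gas phase, the change from B3LYP-D3(BJ)/def2-SVP to B3LYP/def2-SVP//B3LYP-D3(BJ)/def2-SVP moves the barrier, counted from the reactant at its lowest located minimum, by 0.6 kcal/mol: the two values count as about the same.

Next we take the functional of the optimisation again and change the basis set: the step comes to a barrier of 40.7 kcal/mol in electronic energy above the reactant at its lowest located minimum at B3LYP-D3(BJ)/def2-TZVP//B3LYP-D3(BJ)/def2-SVP in the gas phase. Under it we write a reaction energy of 20.8 kcal/mol in electronic energy between the separate, relaxed molecules of the two sides at B3LYP-D3(BJ)/def2-TZVP//B3LYP-D3(BJ)/def2-SVP in the gas phase. In electronic energy in the gas phase, the change from B3LYP-D3(BJ)/def2-SVP to B3LYP-D3(BJ)/def2-TZVP//B3LYP-D3(BJ)/def2-SVP lowers the barrier, counted from the reactant at its lowest located minimum, by 2.3 kcal/mol.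

A second functional now enters, in the first of its two basis sets, with a barrier of 51.3 kcal/mol in electronic energy above the reactant at its lowest located minimum at M06-2X/6-31G(d)//B3LYP-D3(BJ)/def2-SVP in the gas phase. For the two sides of the step we note a reaction energy of 29.0 kcal/mol in electronic energy between the separate, relaxed molecules of the two sides at M06-2X/6-31G(d)//B3LYP-D3(BJ)/def2-SVP in the gas phase. In electronic energy in the gas phase, the change from B3LYP-D3(BJ)/def2-SVP to M06-2X/6-31G(d)//B3LYP-D3(BJ)/def2-SVP raises the barrier, counted from the reactant at its lowest located minimum, by 8.3 kcal/mol.

That functional in its second basis set carries a barrier of 47.3 kcal/mol in electronic energy above the reactant at its lowest located minimum at M06-2X/def2-TZVP//B3LYP-D3(BJ)/def2-SVP in the gas phase. Next to it stands a reaction energy of 23.0 kcal/mol in electronic energy between the separate, relaxed molecules of the two sides at M06-2X/def2-TZVP//B3LYP-D3(BJ)/def2-SVP in the gas phase. In electronic energy in the gas phase, the change from B3LYP-D3(BJ)/def2-SVP to M06-2X/def2-TZVP//B3LYP-D3(BJ)/def2-SVP raises the barrier, counted from the reactant at its lowest located minimum, by 4.3 kcal/mol.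

The final entry is a third functional, in that same basis set, with a barrier of 45.7 kcal/mol in electronic energy above the reactant at its lowest located minimum at ωB97M-V/def2-TZVP//B3LYP-D3(BJ)/def2-SVP in the gas phase. Its partner on the board is a reaction energy of 22.1 kcal/mol in electronic energy between the separate, relaxed molecules of the two sides at ωB97M-V/def2-TZVP//B3LYP-D3(BJ)/def2-SVP in the gas phase. In electronic energy in the gas phase, the change from B3LYP-D3(BJ)/def2-SVP to ωB97M-V/def2-TZVP//B3LYP-D3(BJ)/def2-SVP raises the barrier, counted from the reactant at its lowest located minimum, by 2.7 kcal/mol.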